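`C[C:3](=[CH2:4])[O:2][CH2:9]/[CH:8]=[CH:6]/C1OCCO1`

Make C4-C6, break O2-C9: one new carbon-carbon bond, one lost carbon-oxygen bond. In the same step, C3-O2 rises to a double bond, C9-C8 rises to a double bond, C4-C3 drops to a single bond and C8-C6 drops to a single bond. The whole change as drawn: `C[C:3](=[CH2:4])[O:2][CH2:9]/[CH:8]=[CH:6]/C1OCCO1>>C[C:3]([CH2:4][C@@H:6](C1OCCO1)[CH:8]=[CH2:9])=[O:2]`.

Now the reactant, `C[C:3](=[CH2:4])[O:2][CH2:9]/[CH:8]=[CH:6]/C1OCCO1`. O2 links two carbon fragments. On one side sits C3, which carries a methyl group and is double-bonded to C4, a methylene end. On the other side sits C9, a methylene carbon joined to C8, and C8 is double-bonded to C6, with the alkene drawn (E). C6 carries one hydrogen and a dioxolane group, attached through the dioxolane carbon that lies between the two ring oxygens. The dioxolane is a five-membered ring of two oxygens and three carbons. None of its bonds is on my list of changes, and the same goes for the methyl group.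

Going round the reacting atoms gives O2, C3, C4, C6, C8, C9: at the transition state they form a ring of six atoms, a boat.

Now the product, `C[C:3]([CH2:4][C@@H:6](C1OCCO1)[CH:8]=[CH2:9])=[O:2]`. C3 is a ketone carbon with O2 as its carbonyl oxygen, and it keeps the methyl group. C4 is a methylene link between C3 and C6. C6 keeps the dioxolane group and its hydrogen, and its other two bonds go to C4 and to C8. That makes C6 a stereocentre, drawn with one configuration; the reactant has none. C8 and C9 are a vinyl group, with C9 as its methylene end.

42 reactions that we have computed ourselves make up a card of this reaction's class: each, as drawn, a Claisen-type [3,3]-sigmatropic rearrangement of an allyl vinyl or allyl aryl ether, sulfide or amine, each with a path that joins its two ends; all of them are computed here along the path that passes through a boat-shaped saddle point, start from a 2,6-disubstituted allyl vinyl ether, and vary in the (E) group on the end carbon of the allyl part, with a methyl group on the oxygen-bearing vinyl carbon. At ωB97M-V/def2-TZVP//B3LYP-D3(BJ)/def2-SVP in the gas phase, all energies are electronic; a barrier counts from the minimum at the reactant end of the path. The card's median barrier is 34.9 kcal/mol, and eight of ten of its barriers lie between 33.7 kcal/mol and 35.5 kcal/mol. The card's test on itself: each member is left out in turn and given the median of the others; the mean absolute error is 0.5 kcal/mol, and 98% of the estimates lie within two kcal/mol. This reaction's own estimate, made without it, is 35.0 kcal/mol. Computed for this reaction itself, the barrier is 34.4 kcal/mol. Among the card's barriers this one lies inside the span that holds eight of ten. The estimate is 0.6 kcal/mol too high; this miss is about as large as the card's mean error, 0.5 kcal/mol. At the saddle point, C4-C6: between 2.38 Å and 2.45 Å in eight of ten of the card's reactions, 2.42 Å by the card's estimate, 2.39 Å in the calculation; O2-C9: between 1.93 Å and 2.02 Å in eight of ten of the card's reactions, 1.97 Å by the card's estimate, 1.92 Å in the calculation. By how far its bonds have changed, this is a central transition state.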